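`N#Cc1cccc(-[c:6]2[n:3][n:2][cH:1][n:5][n:7]2)c1.C[C:10]#[CH:8]`

How high is the barrier of this step, and how far does the number differ from one level of theory to the next on the same optimised structures?

Take the structures first. In the six-membered ring of the azine, C6 carries a phenyl ring with a cyano group in the meta position and has N3 and N7 as neighbours, while C1 carries a hydrogen and has N2 and N5 as neighbours. On the alkyne, C10 carries a methyl group and C8 a hydrogen. The step as drawn is `N#Cc1cccc(-[c:6]2[n:3][n:2][cH:1][n:5][n:7]2)c1.C[C:10]#[CH:8]>>C[C:10]1=[CH:8][C@@:6]2(c3cccc(C#N)c3)[N:3]=[N:2][C@@H:1]1[N:5]=[N:7]2`. As drawn, from left to right, this step is a Diels-Alder reaction of an azine with an alkyne. Two bonds form, C6-C8 and C1-C10: the first joins the ring carbon with the aryl group to the hydrogen-bearing end of the alkyne, the second joins the ring carbon with the hydrogen to the methyl-bearing end. C8-C10 drops to a double bond, and N3-N2 and N7-N5 each rise to a double bond. In the product, C6 and C1 are joined by three bridges of two atoms each: C8-C10, N3-N2 and N7-N5.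

The saddle point and the minima on both sides were optimised at B3LYP-D3(BJ)/def2-SVP, and every other level here is a single point on those structures. What barrier and what reaction energy belong to the level of the optimisation? What does each single point give for the same two quantities, and by how much does its barrier differ?

Here the level is B3LYP-D3(BJ)/def2-SVP in the gas phase, energies are told in electronic energy and a barrier is measured from the separated molecules, save where something else is named. The calculation gives this step a 14.1 kcal/mol barrier at B3LYP-D3(BJ)/def2-SVP in the gas phase, in electronic energy, above the separated molecules. Its two sides are separated by a -35.4 kcal/mol reaction energy at B3LYP-D3(BJ)/def2-SVP in the gas phase, in electronic energy, between the separate, relaxed molecules of the two sides.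

The first two single points keep the functional of the optimisation and change the basis set. With the first basis set the step has a 12.2 kcal/mol barrier at B3LYP-D3(BJ)/6-31G(d)//B3LYP-D3(BJ)/def2-SVP in the gas phase, in electronic energy, above the separated molecules. The same single point yields a -38.5 kcal/mol reaction energy at B3LYP-D3(BJ)/6-31G(d)//B3LYP-D3(BJ)/def2-SVP in the gas phase, in electronic energy, between the separate, relaxed molecules of the two sides. From B3LYP-D3(BJ)/def2-SVP to B3LYP-D3(BJ)/6-31G(d)//B3LYP-D3(BJ)/def2-SVP the barrier, counted from the separated molecules, falls by 1.9 kcal/mol; both barriers are in electronic energy in the gas phase.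

The second basis set brings a 16.3 kcal/mol barrier at B3LYP-D3(BJ)/def2-TZVP//B3LYP-D3(BJ)/def2-SVP in the gas phase, in electronic energy, above the separated molecules. Beside it stands a -31.8 kcal/mol reaction energy at B3LYP-D3(BJ)/def2-TZVP//B3LYP-D3(BJ)/def2-SVP in the gas phase, in electronic energy, between the separate, relaxed molecules of the two sides. From B3LYP-D3(BJ)/def2-SVP to B3LYP-D3(BJ)/def2-TZVP//B3LYP-D3(BJ)/def2-SVP the barrier, counted from the separated molecules, rises by 2.2 kcal/mol; both barriers are in electronic energy in the gas phase.

Two single points with a new functional come next, one basis set and then the other. The first of these yields a 15.5 kcal/mol barrier at M06-2X/6-311+G(d,p)//B3LYP-D3(BJ)/def2-SVP in the gas phase, in electronic energy, above the separated molecules. Its reaction energy is a -35.9 kcal/mol reaction energy at M06-2X/6-311+G(d,p)//B3LYP-D3(BJ)/def2-SVP in the gas phase, in electronic energy, between the separate, relaxed molecules of the two sides. From B3LYP-D3(BJ)/def2-SVP to M06-2X/6-311+G(d,p)//B3LYP-D3(BJ)/def2-SVP the barrier, counted from the separated molecules, rises by 1.4 kcal/mol; both barriers are in electronic energy in the gas phase.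

The second of the pair has a 17.4 kcal/mol barrier at M06-2X/def2-TZVP//B3LYP-D3(BJ)/def2-SVP in the gas phase, in electronic energy, above the separated molecules. With it comes a -33.5 kcal/mol reaction energy at M06-2X/def2-TZVP//B3LYP-D3(BJ)/def2-SVP in the gas phase, in electronic energy, between the separate, relaxed molecules of the two sides. From B3LYP-D3(BJ)/def2-SVP to M06-2X/def2-TZVP//B3LYP-D3(BJ)/def2-SVP the barrier, counted from the separated molecules, rises by 3.3 kcal/mol; both barriers are in electronic energy in the gas phase.

One level remains, again a single point on the same structures. The calculation there arrives at a 17.9 kcal/mol barrier at ωB97X-D/6-311+G(d,p)//B3LYP-D3(BJ)/def2-SVP in the gas phase, in electronic energy, above the separated molecules. The two sides of the step stand at a -37.0 kcal/mol reaction energy at ωB97X-D/6-311+G(d,p)//B3LYP-D3(BJ)/def2-SVP in the gas phase, in electronic energy, between the separate, relaxed molecules of the two sides. From B3LYP-D3(BJ)/def2-SVP to ωB97X-D/6-311+G(d,p)//B3LYP-D3(BJ)/def2-SVP the barrier, counted from the separated molecules, rises by 3.8 kcal/mol; both barriers are in electronic energy in the gas phase.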